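I start with what is drawn. The reactant is `C=[C:2](N)[C:8](=[O:6])/[C:3](O)=[CH:4]\N`. C8 is a carbonyl carbon, doubly bonded to O6. On one side it holds C2, a vinyl carbon that bears an amino group and a methylene end. On the other side it holds C3, which bears a hydroxyl group and is doubly bonded to C4. C4 has one hydrogen and an amino group.

Now the product, `C=[C:2](N)[CH:4](N)[C:3](O)=[C:8]=[O:6]`. C2 has left C8 and sits on C4. So C8-C2 breaks and C2-C4 forms. C3-C4 drops to a single bond. C8-C3 rises to a double bond, and C3, C8 and O6 end as a ketene unit. The reacting atoms C2, C8, C3 and C4 make a ring of four atoms at the transition state. I note that and move on.

What would one say from the structures alone? A forecaster saw a shift of a carbon group across three atoms and expected much stretching before the new bond could pay anything back. It reasoned that the amino and hydroxyl groups should make the shift polar, and that this would bring the cost down. It reasoned that the tight ring would still keep part of the cost, and it guessed its barrier from that balance. The forecaster thought the product would give up the long conjugated chain of the reactant, so it expected the saddle point to sit late. The forecaster argued that the ketene would have to develop before C4 could accept C2. The old bond should therefore stretch first, and the new bond should close in a second, separate phase.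

Now I walk the path. Two conventions come first. For the energies, the level is B3LYP-D3(BJ)/def2-SVP in the gas phase and the energies are given in electronic energy, unless something else is named; a barrier is counted from the minimum at the reactant end of the path. For the bonds, bond orders are Wiberg bond orders in the IAO basis.

I look at the start of the stretch and ask where C2 stands between its two partners. 3% into the stretch of the path in which the bonds change, the electronic energy at B3LYP-D3(BJ)/def2-SVP in the gas phase stands at 39.5 kcal/mol above the minimum at the reactant end of the path; C2-C4 is 2.53 Å long (bond order 0.03), C8-C2 is 1.54 Å long (0.91).

Next I want the top. Where is it? The transition state lies at 57% of the stretch of the path in which the bonds change. There the climb comes out as a 69.7 kcal/mol barrier in electronic energy above the minimum at the reactant end of the path at B3LYP-D3(BJ)/def2-SVP in the gas phase. A second level on the same geometry yields a 68.3 kcal/mol barrier in electronic energy above the minimum at the reactant end of the path at ωB97M-V/def2-TZVP//B3LYP-D3(BJ)/def2-SVP in the gas phase. On the height, the blind forecast of 38.0 kcal/mol for the barrier in electronic energy above the minimum at the reactant end of the path at B3LYP-D3(BJ)/def2-SVP in the gas phase was 31.7 kcal/mol too low. As for the place of the saddle point, the blind forecast that the transition state would be late does not hold: judged by how far the bond changes have come, the transition state is central.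

I commit to the next question: how do the two bonds at C2 share the path? I take the new bond: C2-C4 is half changed at 58% of the stretch of the path in which the bonds change. Then the old bond: C8-C2 is half changed at 58% of that stretch. The sequence: the blind forecast that C8-C2 would change before C2-C4 along the path does not hold: along the path C2-C4 and C8-C2 change together. The forecast that the path would run in two stages does not hold: the path has a single stage.

One look remains, at the product end. I ask again where C2 stands, now with C4 as its partner and C8 as the atom it has left. 99% into the stretch of the path in which the bonds change, the electronic energy at B3LYP-D3(BJ)/def2-SVP in the gas phase stands at 43.0 kcal/mol above the minimum at the reactant end of the path; C2-C4 is 1.58 Å long (bond order 0.91), C8-C2 is 2.34 Å long (0.05).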